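Question: in the step `COC/[C:5](=[N:7]\C)[O:2][C:1](C)=O>>COC[C:5]([N:7](C)[C:1](C)=O)=[O:2]`, which bonds are made and broken, and what sits at the reacting atoms on each side?

As drawn, from left to right, this step is a Mumm rearrangement.

The bond N7-C1 forms and the bond O2-C1 breaks: the acyl carbon C1 passes from O2 to N7. C5-O2 rises to a double bond, and C5-N7 drops to a single bond. The reactant is an open-chain imidate whose oxygen O2 carries an acetyl group. Its carbon C5 has three partners: a methoxymethyl group, N7 by a double bond and O2 by a single bond. N7 bears a methyl group as its one substituent beyond C5. O2 links C5 to C1, and C1 carries a methyl group and a doubly bonded oxygen. The product is an open-chain imide. Its nitrogen N7 is bonded to three carbons: C5, C1 and the carbon of the methyl group. C5 is a carbonyl carbon with O2 as its oxygen and the methoxymethyl group as its carbon substituent. C1 is the carbonyl carbon of an acetyl group on N7. Both carbonyl groups of the product stand on N7, and neither side has a formal charge.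

Both levels are run on one set of geometries, from B3LYP-D3(BJ)/def2-SVP; the energies are electronic, in the gas phase; reaction energies are differences between the reactant and the product, each at its lowest located minimum. For this step the calculation gives a reaction energy of -18.9 kcal/mol at B3LYP-D3(BJ)/def2-SVP and of -16.9 kcal/mol at B3LYP-D3(BJ)/def2-TZVP; the shift is +2.0 kcal/mol. Among the 147 steps counted for this class, the same change of level shifts the reaction energy by +2.1 kcal/mol in the median, by +1.2 kcal/mol to +2.8 kcal/mol in eight of ten; among those counted, this step lies inside that span. With a further step of this class in hand, the class's rule gives that step's reaction energy at B3LYP-D3(BJ)/def2-TZVP as the one at B3LYP-D3(BJ)/def2-SVP plus 2.1 kcal/mol, give or take 0.9 kcal/mol, that span's farthest reach from its median; that margin is on the change of level alone. This step by the rule: -18.9 kcal/mol plus 2.1 kcal/mol comes to -16.8 kcal/mol, against -16.9 kcal/mol at B3LYP-D3(BJ)/def2-TZVP, 0.1 kcal/mol away, inside the margin.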